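Here is the step on the board, so read it with me: `CCOC(=O)[C:1]1=[CH:8][C@@H:3]([SiH3:7])[CH:6]=[CH:2]1>>CCOC(=O)[C:1]1=[CH:2][C@H:6]([SiH3:7])[CH:3]=[CH:8]1`.

The forecaster's first thought was that this silyl group would move easily around the ring. As drawn, from left to right, this step is a [1,5]-sigmatropic shift of a silyl group around a cyclopentadiene ring.

Before going on with that reasoning, read the drawing yourself. The ring has five carbons, in the order C1, C8, C3, C6, C2. C1 carries the ester group, and C3 carries the silyl group and one hydrogen. On the left, C1-C8 and C6-C2 are drawn as the double bonds. What has to change? Si7-C3 breaks and Si7-C6 forms, so the silicon passes between two neighbouring ring carbons. On the right, C6 is the carbon that carries silicon. C3-C8 rises to a double bond and C2-C1 rises to a double bond, while C6-C2 and C1-C8 each drop to a single bond. Count outward from C1 and you will see that C3 and C6 each stand two bonds away from it, one on either side.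

What can you do with this and no computer? The forecaster pictured silicon as large and polarizable, with a long and fairly weak bond to carbon. It reasoned that such an atom could bridge two ring carbons during the shift. The forecaster expected an easy shift on those grounds, and it guessed a barrier from there. It expected the ester group to lower that barrier a little.

Then came the question of symmetry. The forecaster argued that C3 and C6 would be equivalent positions, mirror images of one another about the ester carbon. It concluded that the transition state should be central, with the two silicon-carbon bonds nearly equal in length. And how long should they be? The forecaster reasoned that each partial bond in the bridge should be stretched past a normal single bond, and it guessed one common length for both.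

Now you can put those ideas aside and go to the calculation, taking the energies before the geometry. For everything that comes next, unless something else is named, an energy here is an electronic energy at ωB97M-V/def2-TZVP on geometries from B3LYP-D3(BJ)/def2-SVP in the gas phase, and a barrier is counted from the reactant at its lowest located minimum.

How do the two ends of the arrow compare? Between them stands a 0.0 kcal/mol reaction energy in electronic energy between the separate, relaxed molecules of the two sides at ωB97M-V/def2-TZVP//B3LYP-D3(BJ)/def2-SVP in the gas phase.

And how high is the pass that separates them? The calculation finds a barrier of 12.2 kcal/mol in electronic energy above the reactant at its lowest located minimum at ωB97M-V/def2-TZVP//B3LYP-D3(BJ)/def2-SVP in the gas phase. The blind forecast of 14.0 kcal/mol for the barrier in electronic energy above the reactant at its lowest located minimum at ωB97M-V/def2-TZVP//B3LYP-D3(BJ)/def2-SVP in the gas phase was 1.8 kcal/mol too high, which counts as a hit.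

Now the geometry, and you begin with the two bonds that silicon makes at the ends of the path. The starting structure has Si7-C3 measuring 1.93 Å at the reactant end of the path, and the shift finishes with Si7-C6 measuring 1.92 Å at the product end of the path.

What does the saddle point look like? On the side of the arriving silicon, the optimised structure has Si7-C6 measuring 2.16 Å at the transition state. The forecast of 2.25 Å for Si7-C6 was 0.09 Å too long, which counts as a hit.

Turn to the carbon that silicon is leaving, where you find Si7-C3 measuring 2.16 Å. The forecast of 2.25 Å for Si7-C3 was 0.09 Å too long, which counts as a hit.

Lengths are one measure, so let us add a second one. Here, by bond order is meant the Wiberg bond order in the IAO basis, by charge the IAO charge, at B3LYP-D3(BJ)/def2-SVP.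

What do the two silicon bonds carry at the saddle point? You read Si7-C6 with a bond order of 0.42 at the transition state, alongside Si7-C3 with a bond order of 0.42.

What about the four ring bonds? On one pair the calculation has C3-C8 with a bond order of 1.36 and C6-C2 with a bond order of 1.36. The other pair shows C2-C1 with a bond order of 1.38 and C1-C8 with a bond order of 1.38.

Where do the atoms at the centre of the shift stand in charge? The reactant end of the path has 0.65 e on Si7 at the reactant end of the path, -0.35 e on C3 and -0.16 e on C6. The saddle point has 0.69 e on Si7 at the transition state, -0.24 e on C3 and -0.24 e on C6.

So how far has each silicon bond come? Si7-C6 has covered 50% of the way to its product bond order, and Si7-C3 has covered 50% of the way to its product bond order. In the calculation, on average the two forming and breaking bonds stand at 50% of their change in bond order. Set the two bonds side by side and you get a synchronicity of 1.00 at the transition state.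

Along the path the bonds change in one stage.

Finally, where on the path does the saddle point lie? The blind forecast that the transition state would be central holds: the saddle point is central.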